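Two bonds have to be made in `[CH:4]#[N+:7][NH-:9].CCN(C)[C:1]#[N:8]>>CCN(C)[c:1]1[nH:9][n:7][cH:4][n:8]1`: C4-N8 and N9-C1. The bonds whose order goes down are N7-N9, C4-N7 and N8-C1, and none of these three breaks outright.

As drawn, from left to right, this step is a 1,3-dipolar cycloaddition of a nitrile imine to a nitrile.

On the left, the nitrile imine `[CH:4]#[N+:7][NH-:9]` is a chain of three heavy atoms: C4, N7 and N9. C4 carries one hydrogen and is joined to N7 by a triple bond. N7 carries the formal plus charge and bears no hydrogen. It is joined by a single bond to N9, which carries one hydrogen and the formal minus charge. The partner is the nitrile `CCN(C)[C:1]#[N:8]`, in which C1 is joined to N8 by a triple bond. N8 is the bare end of the cyano group, with nothing else on it. C1 bears an amino nitrogen, and that nitrogen carries an ethyl group and a methyl group.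

On the right, the product `CCN(C)[c:1]1[n:8][cH:4][n:7][nH:9]1` is a triazole, a ring of five atoms. Going round it from C1, one meets N9, N7, C4 and N8, and then C1 again. Each end of the old chain is now bonded to one end of the old cyano group: C4 to N8, and N9 to C1. C4-N7 is a triple bond on the left and a ring bond on the right, and N8-C1 changes in the same way. N7-N9 is drawn as a single bond on the left and as a ring bond on the right. The formal charges of the chain are gone in the drawn product.

Nothing moves from one atom to another in this step. The hydrogen on C4 stays on C4, the hydrogen on N9 stays on N9, and the amino group stays on C1, which is now a ring carbon. Among the reacting atoms, C1 alone bears a group other than hydrogen. N7 and N8 bear no group at all.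

At the saddle point the reacting atoms C1, N9, N7, C4 and N8 form a ring of five atoms.

At B3LYP-D3(BJ)/def2-SVP in the gas phase: electronic energies, counted from the complex of the two partners; a bond's progress is the share made of its change in Wiberg bond order between the path's two ends. 13.8 kcal/mol up to the saddle point, -76.2 kcal/mol from end to end of the path. The saddle point in numbers: C4-N8 1.94 Å (bond order 0.38) and N9-C1 2.77 Å (bond order 0.08). The 47 steps of its class, computed alike, have a median of 17% for how far the two forming bonds have come at the saddle point, and eight of ten lie between 15% and 18%; here it is 17% on the mean: this step lies at that median. Halved at the median of their reaction energies, -78.0 kcal/mol, these steps show a median of 17% at the saddle points of the more downhill half and of 17% in the other half: within a point of each other: in this class the two halves do not part; this step is of the less downhill half. Three classes computed alike, in the order of their median reaction energies, each with that median and with the median of how far the bonds have come at its saddle points: this step's own class, 47 steps: -78.0 kcal/mol, 17%; 35 steps of the kind a 1,3-dipolar cycloaddition of a nitrile oxide to an imine: -33.2 kcal/mol, 24%; 73 steps of the kind a 1,5-electrocyclisation of a vinyldiazo compound to a 3H-pyrazole: -2.4 kcal/mol, 41%. A next step of this step's class has 2 points to allow for around the class's median: eight of ten or more of its steps keep within that. At the more reliable ωB97M-V/def2-TZVP the median reaction energy for the 1,5-electrocyclisation of a vinyldiazo compound to a 3H-pyrazole would be about -9 kcal/mol in place of -2.4 kcal/mol.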